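The ring of `COC(=O)C[C:9]1=[CH:5][C@@:2](C)([C:1](=O)OC)[CH:8]=[CH:7]1` has five carbon atoms and two double bonds. C2 is quaternary: it bears a methyl group and an ester group, the latter attached through its carbonyl carbon C1. The ring neighbours of C2 are C5 and C8, each of which carries a hydrogen. C5 is double-bonded to C9, and C8 is double-bonded to C7. C9 bears the side chain, a methylene group that ends in a second ester group, while C7 bears a hydrogen. Each neighbour of C2 can receive the ester group, and the two neighbours have different surroundings: C8 stands beside the unsubstituted C7, and C5 stands beside the chain-bearing C9.

This gives a fork. In the shift to the remote carbon, `COC(=O)C[C:9]1=[CH:5][C@@:2](C)([C:1](=O)OC)[CH:8]=[CH:7]1>>COC(=O)C[C:9]1=[CH:7][C@H:8]([C:1](=O)OC)[C:2](C)=[CH:5]1`, C1-C8 forms and C1-C2 breaks. C2-C5 and C7-C9 each rise to a double bond, and C8-C7 and C9-C5 each drop to a single bond. In the shift towards the group, `COC(=O)C[C:9]1=[CH:5][C@:2](C)([C:1](=O)OC)[CH:8]=[CH:7]1>>COC(=O)C[C:9]1=[CH:7][CH:8]=[C:2](C)[C@H:5]1[C:1](=O)OC`, C1-C5 forms and C1-C2 again breaks. Here C2-C8 and C9-C7 each rise to a double bond, and C5-C9 and C7-C8 each drop to a single bond. Both paths start from the same ring skeleton and differ in the carbon that receives C1. Their reactants are drawn as mirror images, but either enantiomer can take either path.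

The forecaster reasoned that the migrating ester carbon would be electrophilic. The forecaster pictured the ring carbons between the two termini as an electron-poor array with partial positive character at alternating positions. For migration to C8 the array would run C2, C5, C9, C7, C8, which would put the chain-bearing C9 at its centre. The forecaster reasoned that positive charge would concentrate at that centre, and it expected the alkyl branch to stabilise the transition state. For migration to C5 the forecaster thought that C9 would sit at a position carrying scant charge. The forecaster reasoned that migration to C5 would bring the ester group directly beside the side chain on C9. The forecaster expected that the shift to the remote carbon would have the lower barrier, and it guessed a size for the gap.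

Barriers are counted from the reactant at its lowest located minimum; unless something else is named they are given in electronic energy, in the gas phase, at ωB97M-V/def2-TZVP//B3LYP-D3(BJ)/def2-SVP. The blind forecast that the shift to the remote carbon path would have the lower barrier does not hold: the barrier in electronic energy above the reactant at its lowest located minimum at ωB97M-V/def2-TZVP//B3LYP-D3(BJ)/def2-SVP in the gas phase on the shift towards the group path, 28.4 kcal/mol, is lower than that on the shift to the remote carbon path, 29.5 kcal/mol. On the size of the gap, the blind forecast of 2.5 kcal/mol for the gap by which the shift to the remote carbon path would lie below the other, both barriers taken in electronic energy above the reactant at its lowest located minimum at ωB97M-V/def2-TZVP//B3LYP-D3(BJ)/def2-SVP in the gas phase, came out 3.6 kcal/mol too large. The shift towards the group path is favoured over the shift to the remote carbon path, of the paths computed, and the barrier in electronic energy above the reactant at its lowest located minimum at ωB97M-V/def2-TZVP//B3LYP-D3(BJ)/def2-SVP in the gas phase of the shift towards the group path lies 1.1 kcal/mol below that of the shift to the remote carbon path.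

Next come the transition states themselves. Bond orders are Wiberg bond orders in the IAO basis and charges are IAO charges, at B3LYP-D3(BJ)/def2-SVP. The transition state is central in both paths. Each path has its own new bond, and its progress can be read at the saddle point: C1-C8 stands at 48% of its change in bond order at the transition state of the shift to the remote carbon path, and C1-C5 stands at 46% of its change in bond order at the transition state of the shift towards the group path. Each receiving carbon has its charge as well, with C8 with a charge of -0.15 e at the transition state of the shift to the remote carbon path and C5 with a charge of -0.15 e at the transition state of the shift towards the group path. For the bond that both paths break and for the migrating carbon, the two paths are about the same in the share of its change in bond order that C1-C2 has made, the charge on C1 and the charge on C2, all at the transition state.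

Turning to the two products, the reaction energy in electronic energy between the separate, relaxed molecules of the two sides at ωB97M-V/def2-TZVP//B3LYP-D3(BJ)/def2-SVP in the gas phase on the shift towards the group path, -4.9 kcal/mol, is lower than that on the shift to the remote carbon path, -2.5 kcal/mol. The barriers can also be read with the method that supplied the geometries. The barrier in electronic energy above the reactant at its lowest located minimum at B3LYP-D3(BJ)/def2-SVP in the gas phase on the shift towards the group path, 25.4 kcal/mol, is lower than that on the shift to the remote carbon path, 26.5 kcal/mol.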